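`CC[C:7]#[N+:3][O-:6].C[C:2]1=[CH:8]C1>>CC[C:7]1=[N:3][O:6][C@@:2]2(C)C[C@@H:8]12`

`FC(F)(F)[C:7]#[N+:3][O-:6].C[C:2]1=[CH:8]C1>>C[C@:2]12C[C@H:8]1[C:7](C(F)(F)F)=[N:3][O:6]2`

As drawn, from left to right, either reaction is a 1,3-dipolar cycloaddition of a nitrile oxide to an alkene.

The ethyl member and the trifluoromethyl member differ at a single spot: the group on C7 of the nitrile oxide, an ethyl group in the one and a trifluoromethyl group in the other. Everything else in the two drawings is the same. The nitrile oxide is a chain of three atoms, with C7 triple-bonded to N3, a formal plus charge on N3 and a formal minus charge on O6. Its partner is a cyclopropene: a ring of three carbons with a double bond between C2 and C8, a methyl group on C2, a hydrogen on C8 and a methylene as the third ring atom. Two bonds form, C7-C8 and O6-C2. C8-C2 drops to a single bond and stays in the ring. C7-N3, drawn triple in the nitrile oxide, is drawn double in the product, and the formal charges are gone. The changed group sits directly on C7, an atom that gains a bond. Each product has two fused rings: a new ring of five atoms, C7, N3, O6, C2 and C8, sharing the C2-C8 edge with the ring of three carbons.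

A gap is called only where it is larger than 1.0 kcal/mol; each structure is the one optimised in the gas phase, and the solvent model is laid on it by a single point; a barrier means, for both members, the height above the separated molecules; every barrier below is an electronic energy at B3LYP-D3(BJ)/def2-SVP.

The ethyl member comes to a barrier of 6.0 kcal/mol in the gas phase, the trifluoromethyl member to one of 3.8 kcal/mol; the trifluoromethyl member's is the lower by 2.2 kcal/mol.

In a conductor-like polarizable continuum model of acetonitrile, the ethyl member has a barrier of 7.6 kcal/mol and the trifluoromethyl member one of 4.9 kcal/mol; the trifluoromethyl member's is the lower by 2.7 kcal/mol.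

Set against the gas phase, the conductor-like model of acetonitrile moves the ethyl member's barrier by +1.6 kcal/mol and the trifluoromethyl member's by +1.1 kcal/mol: the gap (the trifluoromethyl member's barrier less the ethyl member's) goes from -2.2 kcal/mol to -2.7 kcal/mol and so moves by 0.5 kcal/mol.

Across 781 counted pairs of 884 reactions in this class, a barrier's move has a median size of 1.6 kcal/mol, a gap's move one of 0.3 kcal/mol, and eight of ten gaps move by no more than 0.7 kcal/mol; counted over the 445 pairs whose gap is called in the gas phase: the same order in the conductor-like model of acetonitrile in 388, the other order in 1, too close to call in 56; this pair is one of those counted.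

When a further pair of the class is taken up, the gap in the gas phase stands for the gap in the conductor-like model of acetonitrile, give or take 0.7 kcal/mol in eight cases of ten; a barrier by itself moves by 1.6 kcal/mol in the median, at least twice as far as a gap (0.3 kcal/mol); the 0.7 kcal/mol comes from the spread of the gaps' moves and holds nothing of the error of the continuum model.

With 0.5 kcal/mol, the move of this pair's gap lies within the 0.7 kcal/mol that eight of ten keep; the trifluoromethyl member has the lower barrier in the gas phase and in the conductor-like model of acetonitrile alike: the order holds.

How often such an estimate holds was counted on some computed cases of the class; for further cases it may hold less often.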